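`O=[C:2]1[CH2:6][C@@H:4](c2cccc(C(F)(F)F)c2)[O:8]1`

A: On C4 sit one hydrogen and an aryl ring with a trifluoromethyl group in the meta position, and C4 is bonded to the ring oxygen O8. Next to it stands C6, a methylene group, and C6 leads on to C2, which bears the exocyclic carbonyl oxygen and closes onto O8. The reactant, `O=[C:2]1[CH2:6][C@@H:4](c2cccc(C(F)(F)F)c2)[O:8]1`, has a four-membered ring.

B: Which bonds have to change?

A: C6-C4 breaks and O8-C2 breaks. C6-C2 rises to a double bond. C4-O8 rises to a double bond. The products are the ketene `[CH2:6]=[C:2]=O`, which holds C2 and C6, and the aldehyde `[O:8]=[CH:4]c1cccc(C(F)(F)F)c1`, which holds C4 and O8.

B: What would one expect from the structures alone?

A: The forecaster reasoned that stretching C6-C4 would leave a cation-like centre on C4 that O8 and the aryl ring should stabilise. It reasoned that the carbonyl at C2 would take up the electron pair left on C6. The forecaster argued that stretching O8-C2 first would offer no comparable stabilisation.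

B: So which bond would go first?

A: The forecaster concluded that C6-C4 would change ahead of O8-C2.

B: With an intermediate between the two events?

A: The forecaster expected a single stage through one saddle point. It reasoned that O8-C2 would cleave in the same motion once C6-C4 was gone.

B: And the height of the path?

A: The forecaster argued that the step would be strongly uphill, since two strong sigma bonds would be traded for a ketene and an aldehyde. It concluded that the transition state should be late. The forecaster guessed a figure for the barrier too.

B: Then let us walk the path. What are the energies counted against?

A: Barriers are counted from the minimum at the reactant end of the path; unless something else is named they are given in electronic energy, in the gas phase, at B3LYP-D3(BJ)/def2-SVP. The bond orders are of Wiberg's kind, in the IAO basis.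

B: Where do the two ring bonds stand near the reactant end?

A: At 2% of the stretch of the path in which the bonds change the electronic energy at B3LYP-D3(BJ)/def2-SVP in the gas phase is 15.2 kcal/mol above the minimum at the reactant end of the path, with C6-C4 at 1.67 Å (bond order 0.93), O8-C2 at 1.39 Å (0.98).

B: How high is the top of the path?

A: The climb comes out as a barrier of 46.7 kcal/mol in electronic energy above the minimum at the reactant end of the path at B3LYP-D3(BJ)/def2-SVP in the gas phase. Right beside it stands a barrier of 53.9 kcal/mol in electronic energy above the minimum at the reactant end of the path at ωB97M-V/def2-TZVP//B3LYP-D3(BJ)/def2-SVP in the gas phase. The blind forecast of 52.0 kcal/mol for the barrier in electronic energy above the minimum at the reactant end of the path at B3LYP-D3(BJ)/def2-SVP in the gas phase came out 5.3 kcal/mol too high.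

B: Where on the path does the saddle point sit?

A: The transition state lies at 57% of the stretch of the path in which the bonds change. On its position, the blind forecast that the transition state would be late does not hold: judged by how far the bond changes have come, the transition state is central.

B: Do C6-C4 and O8-C2 change together or one after the other?

A: C6-C4 reaches half of its change at 44% of the stretch of the path in which the bonds change; O8-C2 reaches half of its change at 62% of that stretch. At the transition state, C6-C4 is further along than O8-C2. For the sequence along the path, the blind forecast that C6-C4 would change before O8-C2 along the path has the numbers leaning in its favour: they put C6-C4 ahead, though not by enough on every measure for a firm call.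

B: What is left of the two bonds near the product end?

A: At 96% of the stretch of the path in which the bonds change the electronic energy at B3LYP-D3(BJ)/def2-SVP in the gas phase is 34.8 kcal/mol above the minimum at the reactant end of the path, with C6-C4 at 2.73 Å (bond order 0.04), O8-C2 at 2.15 Å (0.11).

B: And the shape of the path as a whole?

A: The blind forecast that the path would run in one stage holds: the path has a single stage.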